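All seven members start from the same diene, `[CH2:6]=[CH:8][C:7](=[CH2:2])C=O`, which bears a formyl group on its inner carbon C7. The other partner is an aldehyde, in the fluoro member `[O:4]=[CH:9]CF`, and a methylene group stands on its carbonyl carbon C9. For that member the change as drawn is `O=C[C:7]([CH:8]=[CH2:6])=[CH2:2].FC[CH:9]=[O:4]>>O=C[C:7]1=[CH:8][CH2:6][O:4][C@H:9](CF)[CH2:2]1`.

Which bonds change? Two bonds form, C2-C9 and C6-O4, and they close a ring of six atoms. C9-O4, C2-C7 and C6-C8 each drop to a single bond. C7-C8 rises to a double bond.

What differs from member to member? Only the group on the methylene, one atom away from C9. The 4-bromophenyl and 3,5-difluorophenyl members carry a six-membered carbon ring with halogen on it. The 4-pyridyl and 3-pyridyl members carry a six-membered ring with one nitrogen. The 2-furyl and 3-furyl members carry a five-membered ring with one oxygen. The fluoro member has a fluorine atom on the methylene and no ring.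

What should these groups do to the barrier? The forecaster reasoned that a group pulling density out of the carbonyl should ease bond formation at C9. It expected the 3,5-difluorophenyl member to have the lowest barrier, with a strong pull and a flat ring that could lie against the diene. The forecaster expected the 4-pyridyl member next and the 3-pyridyl member after it. It judged that the fluoro member would stand in the middle, with a direct pull but no ring for contact. The forecaster expected the mildly pulling 4-bromophenyl group to come behind it. It thought that the furyl groups would push density toward the carbonyl, which is probably mistaken, as through a saturated methylene they pull weakly instead, and on that premise it expected the 3-furyl member next and the 2-furyl member highest.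

How high do the barriers come out? Unless something else is named, barriers are counted from the separated molecules and given in electronic energy, in the gas phase, at ωB97M-V/def2-TZVP//B3LYP-D3(BJ)/def2-SVP. The members are compared by their exo transition states, and the endo ones are left out. The blind forecast that the barriers would rise in the order the 3,5-difluorophenyl member, the 4-pyridyl member, the 3-pyridyl member, the fluoro member, the 4-bromophenyl member, the 3-furyl member and the 2-furyl member stays open: the calculation does not settle it: in rising order of the barrier in electronic energy above the separated molecules at ωB97M-V/def2-TZVP//B3LYP-D3(BJ)/def2-SVP in the gas phase: the 4-bromophenyl member, 23.0 kcal/mol, and the 3,5-difluorophenyl member, 23.1 kcal/mol, and the 4-pyridyl member, 23.1 kcal/mol, and the 3-pyridyl member, 23.2 kcal/mol, and the 2-furyl member, 23.5 kcal/mol, and the fluoro member, 23.5 kcal/mol, and the 3-furyl member, 24.0 kcal/mol, about the same. The series spans a range of 1.0 kcal/mol between the lowest and the highest value of the barrier in electronic energy above the separated molecules at ωB97M-V/def2-TZVP//B3LYP-D3(BJ)/def2-SVP in the gas phase in the series. A second energy for the same saddle points spans a range of 1.5 kcal/mol between the lowest and the highest value of the barrier in electronic energy above the separated molecules at B3LYP-D3(BJ)/def2-SVP in the gas phase in the series.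

Now the reaction energies, pair by pair. On the furyl side the calculation finds a reaction energy of -33.7 kcal/mol in electronic energy between the separate, relaxed molecules of the two sides at ωB97M-V/def2-TZVP//B3LYP-D3(BJ)/def2-SVP in the gas phase for the 2-furyl member. Beside it stands a reaction energy of -32.0 kcal/mol in electronic energy between the separate, relaxed molecules of the two sides at ωB97M-V/def2-TZVP//B3LYP-D3(BJ)/def2-SVP in the gas phase for the 3-furyl member. The pyridyl side brings a reaction energy of -33.3 kcal/mol in electronic energy between the separate, relaxed molecules of the two sides at ωB97M-V/def2-TZVP//B3LYP-D3(BJ)/def2-SVP in the gas phase for the 4-pyridyl member. Its partner comes with a reaction energy of -32.9 kcal/mol in electronic energy between the separate, relaxed molecules of the two sides at ωB97M-V/def2-TZVP//B3LYP-D3(BJ)/def2-SVP in the gas phase for the 3-pyridyl member. The rings with halogen have a reaction energy of -33.1 kcal/mol in electronic energy between the separate, relaxed molecules of the two sides at ωB97M-V/def2-TZVP//B3LYP-D3(BJ)/def2-SVP in the gas phase for the 4-bromophenyl member. Next to that stands a reaction energy of -33.3 kcal/mol in electronic energy between the separate, relaxed molecules of the two sides at ωB97M-V/def2-TZVP//B3LYP-D3(BJ)/def2-SVP in the gas phase for the 3,5-difluorophenyl member.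

How far have the new bonds come at the saddle point? Bond orders are Wiberg bond orders in the IAO basis and charges are IAO charges, at B3LYP-D3(BJ)/def2-SVP. C2-C9 has made 44% of its change in bond order at the transition state of the fluoro member, and C6-O4 has made 34% of its change in bond order. Here the transition state of the fluoro member is early. C2-C9 has made 44% of its change in bond order at the transition state of the 2-furyl member, and C6-O4 has made 35% of its change in bond order. Here too the computed position is plain: the transition state of the 2-furyl member is early. C2-C9 has made 46% of its change in bond order at the transition state of the 3,5-difluorophenyl member, and C6-O4 has made 34% of its change in bond order. For this ring, the transition state of the 3,5-difluorophenyl member is central.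

What do the two carbonyl atoms carry at that point? The fluoro group gives a charge of 0.15 e on C9 at the transition state of the fluoro member, beside a charge of -0.43 e on O4. The 3-furyl group gives a charge of 0.17 e on C9 at the transition state of the 3-furyl member, beside a charge of -0.44 e on O4.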